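The forecaster could see the two structures and the bonds marked to change, and it could see no number from the calculation. The step as drawn is this: `[O:7]([CH2:13][CH:12]=[CH2:4])[c:6]1[n:1][c:2](C)[c:10]2C[C@H](CC[c:5]2[cH:3]1)c1ccncc1>>n1ccc([C@@H]2C[C:10]3=[C:5](CC2)[C@@H:3]([C:6](=[O:7])[N:1]=[C:2]3C)[CH2:4][CH:12]=[CH2:13])cc1`. The reaction is the Claisen rearrangement of an allyl aryl ether.

The central ring of the reactant holds N1, C2, C10, C5, C3 and C6. C2 bears a methyl group, C3 bears a hydrogen, and C6 bears O7, which carries the allyl chain C13, C12, C4. A saturated ring fused at C5 and C10 carries the pyridyl substituent. Going to the product, C4-C3 forms and C13-O7 breaks. C12-C13 rises to a double bond and C4-C12 turns into a single bond. O7-C6, C2-N1 and C5-C10 each rise to a double bond, while C6-N1 becomes a single bond.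

The forecaster reasoned that the main cost was the breaking up of the aromatic ring. It thought the new carbonyl at C6 would repay that cost less fully than in an open-chain ether. The forecaster judged that the ring nitrogen beside C6 would make the forming carbonyl amide-like, and it reasoned that this would help only slightly. It assumed the ring was about as aromatic as benzene, so it expected little net relief. The alkyl groups on the ring were expected to enrich C3 only slightly. The forecaster reasoned that C3 carried only hydrogen, so attack there should meet nothing to block it. The pyridyl substituent was thought to be too distant to matter. The forecaster concluded that these points should set the barrier. It reasoned that a step with so little payback should have long partial bonds at the transition state. It argued that opening up the ring would demand real bonding to C3.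

Now the calculation. The neural network potential OrbMol v2 gave the structures and energies. The zero is the minimum on the reactant side, in gas-phase electronic energy, except where stated.

The reactant faces a barrier of 42.2 kcal/mol. The blind guess of 38.0 kcal/mol for the barrier lay 4.2 kcal/mol too low. The product side comes with an 11.2 kcal/mol reaction energy from the first minimum to the last. The path began from one initial conformer.

Now the ring. The Wiberg bond orders were computed with GFN2-xTB. Around C3 and C6 the ring shows a bond order of 1.19 for C6-C3 at the saddle, a bond order of 1.25 for C3-C5 and a bond order of 1.20 for C6-N1. Across the ring stand a bond order of 1.52 for C5-C10, a bond order of 1.22 for C10-C2 and a bond order of 1.55 for C2-N1. The oxygen carries a bond order of 1.42 for O7-C6. The allyl chain carries a bond order of 1.46 for C12-C13 and a bond order of 1.47 for C4-C12. Its links to the ring system stand at a bond order of 0.35 for C4-C3 and a bond order of 0.34 for C13-O7.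

Two lengths frame the carbon-oxygen cleavage: C13-O7 at 1.43 Å in the path's first minimum and C13-O7 at 2.03 Å at the saddle point. The guess of 2.20 Å for C13-O7 ended up 0.17 Å too long. On the carbon-carbon side the structures give a C4-C3 distance of 1.55 Å at the product end of the path and C4-C3 at 2.15 Å in the transition state. The forecast of 2.30 Å for C4-C3 turned out 0.15 Å too long. The potential stands in for ωB97M-V in def2-TZVPD. A correction fitted to DFT on related steps lowered the energy of the saddle point by three tenths of a kcal/mol.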